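What can be trusted before any calculation? Only what is drawn. The first partner is `C/[C:7](c1ccc(Br)cc1)=[S+:4]\[O-:9]`. Here C7 carries a methyl group and a bromoaryl ring, and it is double-bonded to S4. S4 in turn carries O9, and the drawing puts a positive charge on sulfur and a negative one on oxygen. The second partner is `FC(F)(F)[C:6]#[CH:2]`. Its triple bond joins C6, which bears the trifluoromethyl group, to C2, which bears only a hydrogen.

What must happen to these atoms? The two ends of the first partner, C7 and O9, have to reach the two ends of the triple bond, and that can be done in two ways. One way is the substituted carbon at oxygen path, `C/[C:7](c1ccc(Br)cc1)=[S+:4]\[O-:9].FC(F)(F)[C:6]#[CH:2]>>C[C@:7]1(c2ccc(Br)cc2)[S:4][O:9][C:6](C(F)(F)F)=[CH:2]1`, where C7-C2 and O9-C6 form. The other way is the substituted carbon at carbon path, `C/[C:7](c1ccc(Br)cc1)=[S+:4]\[O-:9].FC(F)(F)[C:6]#[CH:2]>>C[C@:7]1(c2ccc(Br)cc2)[S:4][O:9][CH:2]=[C:6]1C(F)(F)F`, where C7-C6 and O9-C2 form. On either path C7-S4 drops to a single bond and C2-C6 drops to a double bond. Each product is a five-membered ring. The two products differ in which ring carbon bears the trifluoromethyl group: next to O9 on the first path, next to C7 on the second.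

Can the structures alone choose between the two? The forecaster reasoned that the highest occupied orbital of the first partner would concentrate on C7. It reasoned that the trifluoromethyl group would place the larger lobe of the lowest unoccupied orbital on C2. The forecaster argued that two substituted carbons would resist bonding to each other. The forecaster expected that the substituted carbon at oxygen path would have the lower barrier, by a gap that it named in figures.

What follows is electronic energy at ωB97M-V/def2-TZVP on geometries from B3LYP-D3(BJ)/def2-SVP in the gas phase wherever nothing else is named, with each barrier counted from the separated molecules. The blind forecast that the substituted carbon at oxygen path would have the lower barrier does not hold: the barrier in electronic energy above the separated molecules at ωB97M-V/def2-TZVP//B3LYP-D3(BJ)/def2-SVP in the gas phase on the substituted carbon at oxygen path, 19.3 kcal/mol, is higher than that on the substituted carbon at carbon path, 17.2 kcal/mol. As for the size of the gap, the blind forecast of 4.0 kcal/mol for the gap by which the substituted carbon at oxygen path would lie below the other, both barriers taken in electronic energy above the separated molecules at ωB97M-V/def2-TZVP//B3LYP-D3(BJ)/def2-SVP in the gas phase, came out 6.1 kcal/mol too large.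

Taken path against path, the barrier in electronic energy above the separated molecules at ωB97M-V/def2-TZVP//B3LYP-D3(BJ)/def2-SVP in the gas phase of the substituted carbon at oxygen path lies 2.1 kcal/mol above that of the substituted carbon at carbon path. The substituted carbon at carbon path is favoured over the substituted carbon at oxygen path, of the paths computed.

What do the two saddle points have to show for that gap? Each transition state has the reacting atoms in a ring of five atoms. Charges are IAO charges and bond orders are Wiberg bond orders in the IAO basis, at B3LYP-D3(BJ)/def2-SVP. How far along each path does the saddle point stand? The transition state is early in both paths. Do the two differ in how much of the change has been made? The two paths are about the same in the mean share of their change in bond order that the two forming bonds have made, the charge on C7 and the charge on O9, all at the transition state.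

What differs, then, once that share is set aside? The next thing to know is the synchronicity. The synchronicity at the transition state of the substituted carbon at carbon path, 0.87, is smaller than that at the transition state of the substituted carbon at oxygen path, 0.95. Each path also has its own pair of charges on the two former alkyne carbons, C6 and C2. The calculation finds a charge of -0.19 e on C6 at the transition state of the substituted carbon at carbon path and a charge of -0.06 e on C2. The other path shows a charge of -0.22 e on C2 at the transition state of the substituted carbon at oxygen path and a charge of -0.02 e on C6.

What of the products themselves? The reaction energy in electronic energy between the separate, relaxed molecules of the two sides at ωB97M-V/def2-TZVP//B3LYP-D3(BJ)/def2-SVP in the gas phase on the substituted carbon at oxygen path, -51.9 kcal/mol, is higher than that on the substituted carbon at carbon path, -54.5 kcal/mol.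

Is one pair of barriers enough to go on? The barrier in electronic energy above the separated molecules at B3LYP-D3(BJ)/def2-SVP in the gas phase on the substituted carbon at carbon path, 6.6 kcal/mol, is lower than that on the substituted carbon at oxygen path, 10.5 kcal/mol.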